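Which bonds change in the step `C[Si](C)(C)C[C@H:4]1[C:3](C)=[CH:7][S:5]1>>C[Si](C)(C)C/[CH:4]=[C:3](\C)[CH:7]=[S:5]`, and what does the calculation give for its barrier?

The reactant `C[C:3]1=[CH:7][S:5][C@H:4]1C[Si](C)(C)C` bears a trimethylsilylmethyl group on the ring carbon C4 and a methyl group on the neighbouring ring carbon C3. The step drawn here, read from left to right, is a four-electron ring opening of a 2H-thiete.

The four-membered ring of the reactant is made up of S5, C4, C3 and C7. Sulfur S5 is singly bonded to C4 and to C7, and a carbon-carbon double bond joins C3 to C7, with one hydrogen on C7. C4 also carries one hydrogen and is drawn as a stereocentre. The product `C/[C:3]([CH:7]=[S:5])=[CH:4]\C[Si](C)(C)C` is an open-chain unsaturated thioaldehyde. S5-C4 breaks, and it is the one bond that the drawing shows broken. C3-C4 rises to a double bond. S5-C7 rises to a double bond, with S5 now the terminal atom of the chain. C7-C3 drops to a single bond. The drawn product has the methyl group and the trimethylsilylmethyl group on the same side of the new double bond between C3 and C4, and the stereocentre at C4 is gone.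

No structure was relaxed in a solvent model: each such model acts on the gas-phase geometries as they are; a barrier is counted from the reactant at its lowest located minimum; the barriers told here are electronic energies, all at B3LYP-D3(BJ)/def2-SVP. For this step the calculation gives a barrier of 15.9 kcal/mol in the gas phase and of 15.0 kcal/mol in a conductor-like polarizable continuum model of toluene; the shift with the change of medium is -0.9 kcal/mol. Looking at all 106 counted steps of this class, the shift of the barrier has -0.6 kcal/mol as its median and -1.1 kcal/mol to -0.1 kcal/mol as the span of eight in ten; this step is one of the counted; it lies within that span. Should a further step of the class come up, to get the barrier in the conductor-like model of toluene, take 0.6 kcal/mol off the one in the gas phase, the margin being 0.5 kcal/mol, the farthest that the span runs from its median; what the margin covers is the shift's spread among the counted steps, not a model's error; at 0.5 kcal/mol the margin is over half of the median's 0.6 kcal/mol: the rule says which way the barrier shifts rather than how far. For the step at hand, 15.9 kcal/mol less 0.6 kcal/mol gives 15.3 kcal/mol, and the calculation in the conductor-like model of toluene has 15.0 kcal/mol, and that leaves 0.3 kcal/mol, inside the margin; the barrier in the gas phase, left as it is, lies 0.9 kcal/mol from the value computed in the conductor-like model of toluene.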